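`COc1cccc([C@H:2]([CH:9]=[CH2:3])[S:7][C:4]#[N:1])c1`

Start with the ring of six reacting atoms at the saddle point: N1, C4, S7, C2, C9 and C3. Now read the two ends of the step from the drawing: `COc1cccc([C@H:2]([CH:9]=[CH2:3])[S:7][C:4]#[N:1])c1>>COc1cccc(/[CH:2]=[CH:9]/[CH2:3][N:1]=[C:4]=[S:7])c1`. What do you see on the left? S7 is bonded to C2 and C4, C4 has a triple bond to N1, and C9-C3 is the double bond of the vinyl end. C2 also carries the benzene ring with its methoxy group. And on the right? N1 is bonded to C3, and C4 has double bonds to both N1 and S7. So which bonds must change? N1-C3 forms and S7-C2 breaks. C9-C3 drops to a single bond, while C2-C9 rises to a double bond. C4-S7 rises to a double bond as well.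

The step drawn here, read from left to right, is a [3,3]-sigmatropic rearrangement of an allylic cyanate or thiocyanate to an isocyanate or isothiocyanate.

The saddle point and the minima on both sides were optimised at B3LYP-D3(BJ)/def2-SVP. Every other level you will meet here is a single point on those geometries. That leaves you with three questions. How high is the barrier at the level of the optimisation? What do the other levels give? And how far does each one differ from it?

The setting, unless another is named: electronic energy, B3LYP-D3(BJ)/def2-SVP, the gas phase; a barrier is measured from the reactant at its lowest located minimum. Take the first question. The calculation arrives at a barrier of 12.3 kcal/mol in electronic energy above the reactant at its lowest located minimum at B3LYP-D3(BJ)/def2-SVP in the gas phase. For the step from end to end, you get a -16.5 kcal/mol reaction energy in electronic energy between the reactant and the product, each at its lowest located minimum at B3LYP-D3(BJ)/def2-SVP in the gas phase.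

Now take B3LYP/6-31G(d). The computed climb is a barrier of 12.1 kcal/mol in electronic energy above the reactant at its lowest located minimum at B3LYP/6-31G(d)//B3LYP-D3(BJ)/def2-SVP in the gas phase. Its companion for the whole step is a -16.3 kcal/mol reaction energy in electronic energy between the reactant and the product, each at its lowest located minimum at B3LYP/6-31G(d)//B3LYP-D3(BJ)/def2-SVP in the gas phase. What is the shift? Going from B3LYP-D3(BJ)/def2-SVP to B3LYP/6-31G(d)//B3LYP-D3(BJ)/def2-SVP, in electronic energy in the gas phase, moves the barrier, counted from the reactant at its lowest located minimum, by 0.2 kcal/mol, which counts as about the same.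

Then turn to ωB97X-D/6-311+G(d,p). Here you find a barrier of 20.8 kcal/mol in electronic energy above the reactant at its lowest located minimum at ωB97X-D/6-311+G(d,p)//B3LYP-D3(BJ)/def2-SVP in the gas phase. The step from end to end comes with a -11.0 kcal/mol reaction energy in electronic energy between the reactant and the product, each at its lowest located minimum at ωB97X-D/6-311+G(d,p)//B3LYP-D3(BJ)/def2-SVP in the gas phase. And the shift this time? Going from B3LYP-D3(BJ)/def2-SVP to ωB97X-D/6-311+G(d,p)//B3LYP-D3(BJ)/def2-SVP, in electronic energy in the gas phase, raises the barrier, counted from the reactant at its lowest located minimum, by 8.5 kcal/mol.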